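A: The forecaster's first thought, seeing `N[CH2:1][O:6][CH:5]=O` go to `N[CH:1]=[O:6]` and `O=[CH2:5]`, was that everything would happen in one motion. It pictured H1 crossing as a hydride-like atom toward the formyl carbon.

B: Let me read the drawing. H1 sits on C1, which also carries the amino group and O6. O6 is joined to C5, the formyl carbon. C1-H1 breaks, C5-H1 forms, C5-O6 breaks. And C1-O6?

A: C1-O6 rises to a double bond, as drawn in the amide product. The reacting atoms C1, H1, C5 and O6 close a ring of four atoms at the transition state.

B: What did the forecaster make of that ring?

A: The forecaster reasoned that hydrogen transfers through four centres would carry intrinsically high barriers. It then argued that the amino group should donate into the carbon giving up H1, and that positive charge building there would be spread toward O6. The forecaster thought that this would be the main effect bringing the barrier down. It also judged that C5 should accept the hydrogen readily. The barrier was therefore expected to be reduced against an unassisted shift of this type.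

B: And the geometry?

A: The forecaster assumed that the product pair would be somewhat less stable than the ester. It expected C1-H1 to be stretched but still bound, and it expected C5-O6 to be clearly elongated. Its guess for the saddle point was central.

B: Then to the optimised structure. Where does the hydrogen start, and where is it at the saddle point?

A: The bond it leaves begins as C1-H1 at 1.10 Å at the reactant end of the path. At the top of the path the calculation finds C1-H1 at 1.53 Å at the transition state. On that distance, the forecast of 1.35 Å for C1-H1 is 0.18 Å shorter than the calculated value.

B: And the bond it is making?

A: C5-H1 at the transition state, 1.36 Å, is shorter than C1-H1, 1.53 Å. The finished bond in formaldehyde is C5-H1 at 1.12 Å at the product end of the path.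

B: Now the ester linkage.

A: It starts as C5-O6 at 1.33 Å at the reactant end of the path, and the saddle point has C5-O6 at 1.61 Å at the transition state. The forecast of 1.85 Å for C5-O6 is 0.24 Å longer than the calculated value.

B: Which motion carries the system over the top?

A: The saddle point has a single imaginary frequency of 1127i cm-1. Within that mode, of the stretching of the three forming and breaking bonds in the imaginary mode, C1-H1 makes up 56%, and of the stretching of the three forming and breaking bonds in the imaginary mode, C5-O6 makes up 3%.

B: How far have the bonds come, in bond order? Say what the terms mean.

A: For the definitions, charges are IAO charges and bond orders are Wiberg bond orders in the IAO basis, at B3LYP-D3(BJ)/def2-SVP. Then C1-H1 has covered 64% of the way to its product bond order at the transition state, while C5-H1 has covered 52% of the way to its product bond order. For the ester bond, C5-O6 has covered 49% of the way to its product bond order.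

B: Do the charges on C1 and H1 move?

A: The reactant has C1 with a charge of 0.05 e at the reactant end of the path and H1 with a charge of 0.13 e. The saddle point has C1 with a charge of 0.25 e at the transition state and H1 with a charge of 0.00 e.

B: And the path as a whole?

A: The path has a single stage, and along the path C1-H1 and C5-H1 change together. Averaged, the three forming and breaking bonds have made 55% of their change in bond order on average at the transition state. As to where the saddle point lies, the blind forecast that the transition state would be central holds: the saddle point is central.

B: That leaves the energies. What is the convention?

A: Throughout, barriers are counted from the minimum at the reactant end of the path; unless something else is named they are given in electronic energy, in the gas phase, at M06-2X/def2-TZVP//B3LYP-D3(BJ)/def2-SVP. The fragmentation comes with a reaction energy of 9.8 kcal/mol in electronic energy between the minima at the two ends of the path at M06-2X/def2-TZVP//B3LYP-D3(BJ)/def2-SVP in the gas phase.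

B: How high is the climb at the level of the geometry?

A: There the computed path shows a barrier in electronic energy above the minimum at the reactant end of the path at B3LYP-D3(BJ)/def2-SVP in the gas phase that comes to 58.0 kcal/mol. A second single-point treatment yields a barrier in electronic energy above the minimum at the reactant end of the path at ωB97M-V/def2-TZVP//B3LYP-D3(BJ)/def2-SVP in the gas phase that comes to 61.8 kcal/mol.

B: And at the reference level?

A: The four-membered saddle point stands behind a barrier in electronic energy above the minimum at the reactant end of the path at M06-2X/def2-TZVP//B3LYP-D3(BJ)/def2-SVP in the gas phase that comes to 63.0 kcal/mol. For the height, the blind forecast of 45.0 kcal/mol for the barrier in electronic energy above the minimum at the reactant end of the path at M06-2X/def2-TZVP//B3LYP-D3(BJ)/def2-SVP in the gas phase lies 18.0 kcal/mol under the calculated value.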